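Let us put on the board what the forecaster could see and what stayed hidden. Visible were the two drawn structures, `[n:9]1[o:3][cH:8][cH:1][c:7]1[CH3:4]` on the left and `[N:9](=[C:7]=[CH:1][CH:8]=[O:3])[CH3:4]` on the right, the bonds that change, and the method to be used. Hidden was every number. The reactant is a five-membered ring holding N9 and O3 side by side, with the methyl carbon C4 attached to C7. In the product the ring is open. N9-O3 breaks. C4-C7 breaks. C4-N9 forms. The methyl group ends up on nitrogen, and O3 ends up as the oxygen of an aldehyde on C8.

From that alone, the forecaster reasoned that the nitrogen-oxygen bond is the weak point of the ring and would give way as the natural place of cleavage. It reasoned that the nitrogen would become electron-deficient as that bond stretches, and that the shift of the methyl group from the neighbouring carbon would relieve this. The forecaster argued that the two events should be coupled, since each of them alone would lead to a costly species. The price of the coupled motion was expected to be steep: the ring's stabilisation would be given up, a strong carbon-carbon bond would have to be cut, and the methyl group would have to pass through a bridged arrangement between carbon and nitrogen. On the geometry, the forecaster thought that the nitrogen-oxygen bond should be substantially broken at the saddle point, since the new cumulene and carbonyl would need that cleavage before the methyl could finish its journey. The bond from methyl to ring carbon was expected to be clearly stretched as well, with the methyl group roughly bridging. With the ring largely opened and the chain taking on the character of the product, the forecaster judged that the transition state should be late.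

Now we go to the optimised saddle point, bond by bond. We begin with the ring bond between the two heteroatoms. In the ring we start from an N9-O3 distance of 1.38 Å at the reactant end of the path, and at the top of the path we find an N9-O3 distance of 3.01 Å at the transition state. For this separation, the forecast of 2.05 Å for N9-O3 is 0.96 Å shorter than the calculated value.

Next the bond that holds the methyl group to the ring. It begins as a C4-C7 distance of 1.49 Å at the reactant end of the path, and the saddle point has a C4-C7 distance of 1.65 Å at the transition state. The forecast of 1.95 Å for C4-C7 is 0.30 Å longer than the calculated value. The new contact to nitrogen appears there as a C4-N9 distance of 1.90 Å, on its way to a C4-N9 distance of 1.44 Å at the product end of the path.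

How is the work shared among the three bonds? A word on the measures we use: the charges are IAO charges and the bond orders are of Wiberg's kind, in the IAO basis. In those terms N9-O3 has made 95% of its change in bond order at the transition state, while C4-C7 has made 37% of its change in bond order. For the forming bond, C4-N9 has made 40% of its change in bond order. As for the sequence, along the path C4-C7 lags behind N9-O3, and along the path C4-N9 and C4-C7 change together. The motion over the top carries a single imaginary frequency of 254i cm-1, and within it N9-O3 makes up 57% of the stretching of the three forming and breaking bonds in the imaginary mode. O3 is worth a glance too: we go from O3 with a charge of -0.15 e at the reactant end of the path to O3 with a charge of -0.44 e at the transition state.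

Where on the path does the saddle point sit, then? Averaging the bonds, the three forming and breaking bonds have made 57% of their change in bond order on average. The blind forecast that the transition state would be late does not hold: the saddle point is central.

That leaves the height of the pass. Our convention for the energies: what follows is electronic energy at B3LYP-D3(BJ)/def2-SVP in the gas phase wherever nothing else is named, with each barrier counted from the minimum at the reactant end of the path. Between the two ends the calculation finds a 2.6 kcal/mol reaction energy in electronic energy between the minima at the two ends of the path at B3LYP-D3(BJ)/def2-SVP in the gas phase. With a different functional on the same structures we get a barrier in electronic energy above the minimum at the reactant end of the path at M06-2X/def2-TZVP//B3LYP-D3(BJ)/def2-SVP in the gas phase that comes to 58.9 kcal/mol. A third treatment yields a barrier in electronic energy above the minimum at the reactant end of the path at ωB97M-V/def2-TZVP//B3LYP-D3(BJ)/def2-SVP in the gas phase that comes to 59.6 kcal/mol. The climb at the level of the geometry itself is a barrier in electronic energy above the minimum at the reactant end of the path at B3LYP-D3(BJ)/def2-SVP in the gas phase that comes to 60.2 kcal/mol. On this height, the blind forecast of 62.0 kcal/mol for the barrier in electronic energy above the minimum at the reactant end of the path at B3LYP-D3(BJ)/def2-SVP in the gas phase lies 1.8 kcal/mol over the calculated value and counts as a hit.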